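I start with what is drawn. The first molecule, a nitrone, is `C=CC[N+:5](=[CH2:3])[O-:4]`. Its nitrogen N5 carries a formal plus charge and an allyl group. N5 is bonded to both reacting ends: the methylene carbon C3, through a double bond, and the oxygen O4, which carries a formal minus charge. The second molecule is `FC(F)(F)[C:8]#[CH:2]`. Its triple bond runs between C2, which bears one hydrogen, and C8, which bears the trifluoromethyl group. I list the reacting atoms once: two hydrogens on C3, nothing but N5 on O4, one hydrogen on C2, the trifluoromethyl group on C8.

Now the fork. C3 and O4 both have to reach the triple bond, and the triple bond has two ends. That gives two pairings. I take the substituted carbon at oxygen path first. There C3-C2 forms and O4-C8 forms, and the product is `C=CC[N:5]1[CH2:3][CH:2]=[C:8](C(F)(F)F)[O:4]1`. Then the substituted carbon at carbon path. There C3-C8 forms and O4-C2 forms, and the product is `C=CC[N:5]1[CH2:3][C:8](C(F)(F)F)=[CH:2][O:4]1`. Two bonds form on each path. On each, C3-N5 drops to a single bond and C2-C8 drops to a double bond. Both products hold a ring of five atoms with N5 and O4 adjacent. The allyl group stays as drawn on both sides. The products differ in one thing: the trifluoromethyl group ends up on the ring carbon next to O4, or on the ring carbon next to C3.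

Which pairing should have the lower barrier? The forecaster reasoned that the filled orbital of the nitrone would meet the empty orbital of the alkyne. It reasoned that the trifluoromethyl group would pull electron density toward C8. The forecaster judged that C2 would then be the electron-poor end of the alkyne, with the larger coefficient in the empty orbital. It mistook C3 for the nucleophilic end, which in a nitrone is the oxygen. The forecaster expected that C3 would pair with C2 and that O4 would go to C8. It argued that forming C3-C8 would bring the trifluoromethyl group and the allyl group into closer contact. The forecaster expected that the substituted carbon at oxygen path would have the lower barrier, and it guessed a definite size for the gap.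

The level is ωB97M-V/def2-TZVP//B3LYP-D3(BJ)/def2-SVP in the gas phase and the energies are given in electronic energy, unless something else is named; a barrier is counted from the separated molecules. The blind forecast that the substituted carbon at oxygen path would have the lower barrier does not hold: the barrier in electronic energy above the separated molecules at ωB97M-V/def2-TZVP//B3LYP-D3(BJ)/def2-SVP in the gas phase on the substituted carbon at oxygen path, 7.6 kcal/mol, is higher than that on the substituted carbon at carbon path, 6.4 kcal/mol. On the size of the gap, the blind forecast of 3.0 kcal/mol for the gap by which the substituted carbon at oxygen path would lie below the other, both barriers taken in electronic energy above the separated molecules at ωB97M-V/def2-TZVP//B3LYP-D3(BJ)/def2-SVP in the gas phase, came out 4.2 kcal/mol too large.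

I commit to the result before going on. The substituted carbon at carbon path is favoured over the substituted carbon at oxygen path, of the paths computed. In numbers, the barrier in electronic energy above the separated molecules at ωB97M-V/def2-TZVP//B3LYP-D3(BJ)/def2-SVP in the gas phase of the substituted carbon at carbon path lies 1.2 kcal/mol below that of the substituted carbon at oxygen path.

Next I look inside the two saddle points. By bond order is meant the Wiberg bond order in the IAO basis, by charge the IAO charge, at B3LYP-D3(BJ)/def2-SVP. Where do they stand on their paths? The transition state is early in both paths. How far have the forming bonds and the nitrone ends moved? The two paths are about the same in the mean share of their change in bond order that the two forming bonds have made, the charge on C3 and the charge on O4, all at the transition state.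

So I turn to what differs, starting with the balance between the two new bonds. The synchronicity at the transition state of the substituted carbon at oxygen path, 0.92, is smaller than that at the transition state of the substituted carbon at carbon path, 0.99. And the pair of bonds on the second path? C3-C8 and O4-C2 are about equally far along at the transition state of the substituted carbon at carbon path.

Now the alkyne carbons. On each path I name the carbon that meets C3, then the one that meets O4. The calculation has -0.22 e on C2 at the transition state of the substituted carbon at oxygen path, beside -0.05 e on C8. The other pairing carries -0.17 e on C8 at the transition state of the substituted carbon at carbon path, beside -0.09 e on C2.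

The two ring products are still open. The reaction energy in electronic energy between the separate, relaxed molecules of the two sides at ωB97M-V/def2-TZVP//B3LYP-D3(BJ)/def2-SVP in the gas phase on the substituted carbon at carbon path, -59.8 kcal/mol, is lower than that on the substituted carbon at oxygen path, -56.2 kcal/mol.

Finally, one more pair of barriers. The barrier in electronic energy above the separated molecules at B3LYP-D3(BJ)/def2-SVP in the gas phase on the substituted carbon at carbon path, 1.1 kcal/mol, is lower than that on the substituted carbon at oxygen path, 3.2 kcal/mol.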